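The nitrone `CC(=O)/[CH:7]=[N+:1](/C)[O-:3]` has an acetyl group and one hydrogen on C7, a methyl group on N1, and O3 as the oxygen on N1; N1 carries the formal positive charge and O3 the formal negative charge. The imine `COC[N:2]=[CH2:5]` has a methoxymethyl group on N2, and its other end, C5, is a methylene carbon. The product as drawn is `COC[N:2]1[C@@H:7](C(C)=O)[N:1](C)[O:3][CH2:5]1`. The step drawn here, read from left to right, is a 1,3-dipolar cycloaddition of a nitrone to an imine. Two bonds form: C7-N2 joins the acetyl-bearing carbon of the nitrone to the imine nitrogen, and O3-C5 joins the nitrone oxygen to the methylene carbon. C7-N1 drops to a single bond, and N2-C5 drops to a single bond. The formal charges on N1 and O3 are gone in the product. What is new is a five-membered ring of N2, C7, N1, O3 and C5, with no double bond in it. C7 is now a stereocentre bonded to both nitrogens, and C5 is a methylene carbon between O3 and N2. Both barriers are electronic energies in the gas phase, counted from the separated molecules, on geometries from B3LYP-D3(BJ)/def2-SVP. This step's barrier reads 16.2 kcal/mol at B3LYP/def2-SVP and 6.8 kcal/mol at B3LYP-D3(BJ)/def2-SVP, a move by -9.4 kcal/mol. Its class, 64 steps computed alike, has a median of -8.2 kcal/mol for that change, with eight of ten from -9.4 kcal/mol to -6.8 kcal/mol: this step lies at the lower edge of that span. What carries over to a next step computed alike is the barrier at B3LYP/def2-SVP plus the class's median, with an allowance of 1.4 kcal/mol, as an estimate of the barrier at B3LYP-D3(BJ)/def2-SVP: in the class itself that held for eight of ten or more of the steps. This step's own barriers, 16.2 kcal/mol at B3LYP/def2-SVP and 6.8 kcal/mol at B3LYP-D3(BJ)/def2-SVP, differ by 9.4 kcal/mol; the sum with the median, 8.0 kcal/mol, is 1.2 kcal/mol off, within the allowance. This step is one of the 64 steps counted.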